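`C[C:9](CC1CC1)=[O+:6][BH3-:4]`

In this step, which bonds are new on the product side, which are gone, and what sits at the reacting atoms?

A methyl group and a cyclopropylmethyl group sit on C9 in the step as drawn, `C[C:9](CC1CC1)=[O+:6][BH3-:4]>>C[C@H:9](CC1CC1)[O:6][BH2:4]`. As drawn, from left to right, this step is a hydride shift from boron to carbon in the Lewis adduct of a borane and a carbonyl compound.

On the left, a double bond joins C9 to O6, which bears a formal positive charge. O6 is also bonded to B4, which bears a formal negative charge and three hydrogens, H4 among them. On the right stands a neutral molecule: O6 links C9 to B4, and B4 carries two hydrogens. The new bond is H4-C9, and B4-H4 is lost. C9-O6 drops to a single bond. On the product side, C9 has four different partners, the methyl group, the cyclopropylmethyl group, the former H4 and O6, and the product is drawn as one stereoisomer at this centre.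

Only the level of the energy changes: the geometries are those of B3LYP-D3(BJ)/def2-SVP; a reaction energy is the difference between the reactant and the product, each at its lowest located minimum; the energies are electronic, in the gas phase. At M06-2X/def2-TZVP this step's reaction energy is -35.4 kcal/mol; at ωB97M-V/def2-TZVP it is -33.1 kcal/mol; that is a shift of +2.3 kcal/mol. Among the 253 steps counted for this class, the median shift is +2.2 kcal/mol and eight of ten fall between +1.8 kcal/mol and +2.6 kcal/mol; among those counted, this step lies inside that span. On a further step of the class, add 2.2 kcal/mol to the value at M06-2X/def2-TZVP, and the result estimates its reaction energy at ωB97M-V/def2-TZVP, give or take 0.4 kcal/mol (how far the span above reaches from its median); that margin is on the change of level alone. Applied to this step, the rule turns -35.4 kcal/mol into -33.2 kcal/mol (plus 2.2 kcal/mol), against -33.1 kcal/mol at ωB97M-V/def2-TZVP, a gap of 0.1 kcal/mol, inside the margin.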